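The question is what becomes of the bonds in `C[N:3]([SiH3:1])[C:6](c1ccc(F)cc1)=[O:2]>>C/[N:3]=[C:6](\c1ccc(F)cc1)[O:2][SiH3:1]`, and what barrier this step carries in two kinds of calculation. Si1-O2 forms. Si1-N3 breaks. The step drawn here, read from left to right, is a 1,3-shift of a silyl group from nitrogen to oxygen.

The reactant is a tertiary amide of para-fluorobenzoic acid. Its nitrogen N3 carries three groups: a methyl group, a silyl group whose silicon Si1 holds three hydrogens, and the carbonyl carbon C6. Carbon C6 is double-bonded to the oxygen O2 and single-bonded to N3 and to a benzene ring, and that ring bears a fluorine para to C6. The benzene ring is the one ring in either structure, and it is drawn unchanged on both sides, as is the methyl group on N3. Both structures are neutral and carry no formal charges, and no other molecule takes part in the step as drawn.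

N3 and O2 are both attached to C6, and the silyl group stands on one of them at each end of the step. Si1 keeps its three hydrogens, and its fourth bond is the one that changes partner. The product is a silyl imidate. New in it is the Si1-O2 bond, N3-C6 rises to a double bond, and C6-O2 drops to a single bond. N3 now bears the methyl group and C6, O2 bears C6 and Si1, and C6 keeps the benzene ring.

Gas phase, electronic energies, barriers from the reactant at its lowest located minimum; the geometries come from B3LYP-D3(BJ)/def2-SVP. This step's barrier reads 11.5 kcal/mol at B3LYP-D3(BJ)/def2-SVP and 9.8 kcal/mol at ωB97M-V/def2-TZVP, a move by -1.7 kcal/mol. In its class, 105 steps computed alike, the same change comes to -2.1 kcal/mol in the median and to between -3.5 kcal/mol and -1.5 kcal/mol in eight of ten: this step lies inside that span. What to allow for on a next step of this class computed alike: 1.4 kcal/mol around the barrier at B3LYP-D3(BJ)/def2-SVP with the class's median added, as in eight of ten or more of these steps. On this step itself 11.5 kcal/mol with the median added gives 9.4 kcal/mol, 0.4 kcal/mol from the 9.8 kcal/mol at ωB97M-V/def2-TZVP: within that allowance; with nothing added the two barriers lie 1.7 kcal/mol apart; this step is itself among the 105 steps counted.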